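We begin where the forecaster began, with nothing but the two drawings on the board. The forecaster thought first of a dipole adding across an alkene to close a ring. It reasoned that the carbon end of the dipole should act as the nucleophilic end. It reasoned further that the methylthio group should leave its own carbon open to the terminal nitrogen. The forecaster judged both molecules to be rich in electrons, so it expected the frontier orbitals to pair up without special strength. It also expected the tert-butyl group on the bond-forming carbon to add to the cost, and it expected the loss of conjugation in both molecules to add some too. The forecaster concluded that the barrier should come out middling when counted from the complex. On the geometry, the forecaster argued that the carbon-carbon contact should be the stronger interaction and therefore the tighter of the two. It pictured the nitrogen-carbon contact as the looser one, with sulfur expected to steady some positive character on its carbon. The forecaster assumed that much energy would be released and that the new bonds would still be long, so it expected an early transition state.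

Now we put names on the board before we go on: partner A is `CC(C)(C)[CH:7]=[N+:4]=[N-:2]`, which bears N2, N4 and C7, and partner B is `[CH2:9]=[CH:8]SC`, which bears C8 and C9. The labelled reaction is `CC(C)(C)[CH:7]=[N+:4]=[N-:2].CS[CH:8]=[CH2:9]>>CS[C@@H:8]1[N:2]=[N:4][C@@H:7](C(C)(C)C)[CH2:9]1`. Reading the drawing alone, the tert-butyl group sits on C7 and the methylthio group on C8, while C9 is the methylene end of the alkene. C7-C9 forms and N2-C8 forms, and the product `CS[C@H:8]1[CH2:9][C@H:7](C(C)(C)C)[N:4]=[N:2]1` is a ring of five atoms with a nitrogen-nitrogen double bond in it. C9-C8 drops to a single bond, and C7-N4 drops to a single bond as well. At the saddle point the reacting atoms form a ring of five atoms, and the path has a single stage.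

How long are the two new contacts at that point? We take the carbon-carbon one to start with, and the optimised structure has C7-C9 measuring 2.21 Å at the transition state. The forecast of 2.25 Å for C7-C9 is 0.04 Å longer than the calculated value and counts as a hit. Across the ring we find N2-C8 measuring 2.37 Å. For this nitrogen-carbon distance, the forecast of 2.50 Å for N2-C8 is 0.13 Å longer than the calculated value and counts as a hit. For scale, the finished ring shows C7-C9 measuring 1.54 Å at the product end of the path and N2-C8 measuring 1.49 Å.

Next we ask how far the bonding itself has come, and for that we need a convention: by bond order is meant the Wiberg bond order in the IAO basis, by charge the IAO charge, at B3LYP-D3(BJ)/def2-SVP. With that settled, C7-C9 has covered 37% of the way to its product bond order at the transition state, and N2-C8 has covered 27% of the way to its product bond order. The old multiple bonds can be read the same way, with a bond order of 1.57 for C9-C8 and a bond order of 1.28 for C7-N4. Between the two nitrogens the calculation leaves a bond order of 2.25 for N4-N2. We can also condense the two new bonds into one figure: on average the two forming bonds stand at 32% of their change in bond order. On where the saddle point stands along the path, the blind forecast that the transition state would be early holds: this is an early transition state.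

What passes between the two molecules in charge? In the computed structure partner A has given up 0.08 e of charge at the transition state, and partner B has taken up 0.08 e of charge at the transition state. On the orbital side, the gap from the HOMO of partner B to the LUMO of partner A at B3LYP-D3(BJ)/def2-SVP, 4.6 eV, is smaller than the gap from the HOMO of partner A to the LUMO of partner B at B3LYP-D3(BJ)/def2-SVP, 5.7 eV.

That leaves the energies, and we fix our terms: the level is ωB97M-V/def2-TZVP//B3LYP-D3(BJ)/def2-SVP in the gas phase and the energies are given in electronic energy with zero-point energy, unless something else is named; a barrier is counted from the complex of the two partners. We look at the far end of the path, where the calculation gives a reaction energy in electronic energy with zero-point energy between the minima at the two ends of the path at ωB97M-V/def2-TZVP//B3LYP-D3(BJ)/def2-SVP in the gas phase that comes to -32.9 kcal/mol. Then we split the climb into its parts: the 17.7 kcal/mol of electronic energy to distort partner A, the 6.1 kcal/mol of electronic energy to distort partner B and the electronic interaction energy of -15.0 kcal/mol between them add up to the barrier of 8.8 kcal/mol in electronic energy above the separated molecules at B3LYP-D3(BJ)/def2-SVP in the gas phase. Finally the height we really wanted from the start, which is a barrier in electronic energy with zero-point energy above the complex of the two partners at ωB97M-V/def2-TZVP//B3LYP-D3(BJ)/def2-SVP in the gas phase that comes to 18.6 kcal/mol. As to that height, the blind forecast of 14.0 kcal/mol for the barrier in electronic energy with zero-point energy above the complex of the two partners at ωB97M-V/def2-TZVP//B3LYP-D3(BJ)/def2-SVP in the gas phase lies 4.6 kcal/mol under the calculated value.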